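The question is which bonds change in the step `CC(=O)[N-:6][N+:3](C)=[CH2:4].N#CC[CH:1]=[CH2:7]>>CC(=O)[N:6]1[N:3](C)[CH2:4][CH2:7][C@@H:1]1CC#N`, how far its barrier is corrected, and what margin to keep on a further step of its class. In `[CH2:4]=[N+:3](C)[N-:6]C(C)=O`, N6 carries the formal negative charge and an acetyl group; next to it, N3 carries the formal positive charge, a methyl group and a double bond to the methylene carbon C4. In `[CH2:7]=[CH:1]CC#N`, C1 and C7 share the double bond: C7 is a methylene end, and C1 bears one hydrogen and the cyanomethyl group. The step drawn here, read from left to right, is a 1,3-dipolar cycloaddition of an azomethine imine to an alkene. Two bonds form: C4-C7 joins the methylene carbon of the azomethine imine to the methylene end of the alkene, and N6-C1 joins the acetyl-bearing nitrogen to the alkene carbon with the cyanomethyl group. C4-N3 drops to a single bond, and C7-C1 drops to a single bond. The transition state is exo, with cyanomethyl as the reference group on the alkene. In `CC(=O)[N:6]1[C@@H:1](CC#N)[CH2:7][CH2:4][N:3]1C` a five-membered ring is new, closed through both new bonds; N6 and N3 bear no formal charge, and C1 is a stereocentre. In this class two molecules meet at the saddle point; its barriers here are measured from the separated molecules, at B3LYP-D3(BJ)/def2-SVP, on that level's own geometries and harmonic frequencies, each gas ideal at 1 atm, 298.15 K. Zero-point energy, thermal enthalpy and entropy all change on the way up; the first two changes, and minus the temperature times the third, make the electronic barrier a free energy of activation. For this step the calculation gives 3.2 kcal/mol in electronic energy and 18.3 kcal/mol in free energy: its correction is +15.1 kcal/mol. By itself the entropy term is +14.2 kcal/mol: two molecules that moved freely are one unit at the saddle point, and that motion is now vibration. The class is counted over 101 steps: their median correction is +14.6 kcal/mol, and four in five of them fall between +13.8 kcal/mol and +15.4 kcal/mol; the step told here lies inside that range. An estimate for a further step of the class: its electronic barrier and 14.6 kcal/mol on top, give or take 0.8 kcal/mol; at least four counted steps in five bear that out. Tried on this step: 3.2 kcal/mol and 14.6 kcal/mol add up to 17.8 kcal/mol; the calculation gives 18.3 kcal/mol: 0.5 kcal/mol off, inside the margin.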